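`[H]/N=[C:5](/[CH:2]=[N:6]\[H])[NH2:1]`

A ring of four reacting atoms at the saddle point, N1, C5, C2 and N6, holds every bond that changes in this step, drawn as `[H]/N=[C:5](/[CH:2]=[N:6]\[H])[NH2:1]>>N=[C:5]=[CH:2][NH:6][NH2:1]`. The class of this step gathers steps that start from one molecule, drawn from a public data set and recomputed at one level, in each of which, as here, a nitrogen-nitrogen bond forms, a carbon-nitrogen bond breaks, a carbon-carbon single bond becomes a double bond and a carbon-nitrogen double bond becomes a single bond. The sorting looks at the changing bonds and at which of them share an atom, at nothing beyond in the molecule; the members hold up to 9 non-hydrogen atoms. The reactant is an acyclic molecule of five heavy atoms, two carbons and three nitrogens, built on the C5-C2 single bond. C5 carries three neighbours: C2, the amino nitrogen N1 with its two hydrogens, and an unlabelled imine nitrogen, doubly bonded to C5 and bearing one hydrogen. C2 carries one hydrogen and a double bond to N6, the nitrogen of a second imine group, which also bears one hydrogen. N1 and N6 stand on adjacent carbons, with no bond between them. In the step, N1-N6 forms and C5-N1 breaks. C5-C2 rises to a double bond, and C2-N6 drops to a single bond. New in the product are a hydrazine unit, with N6 bonded to C2, and a ketenimine unit, in which C5 now bears only C2 and the imine nitrogen, with a double bond to each. The two barriers are taken from the minimum at the reactant end of the path; one level serves throughout, B3LYP-D3(BJ)/def2-SVP, for geometries and harmonic frequencies too; free energies are for an ideal gas at 1 atm, 298.15 K; in this class one molecule passes through the saddle point. Zero-point energy, thermal enthalpy and entropy all change on the way up; the first two changes, and minus the temperature times the third, make the electronic barrier a free energy of activation. This step's barrier is 97.4 kcal/mol in electronic energy and 95.7 kcal/mol in free energy: a correction of -1.7 kcal/mol. 56 of this class's steps give a median correction of -1.5 kcal/mol; their middle four fifths span -2.5 kcal/mol to -0.6 kcal/mol; the step told here lies inside that range. For a further step of the class: its electronic barrier less 1.5 kcal/mol, margin 1.0 kcal/mol: enough in at least four of five counted steps. Checked on this step itself: 95.9 kcal/mol from the rule, 95.7 kcal/mol from the calculation, a distance of 0.2 kcal/mol, inside the margin.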